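At the reactant end of the path no bond has started to change, and I read the step the way I read any scheme on my desk, from the drawing: `N#Cc1cccc(-c2ccc[c:3]([N:6]=[N+:4]=[N-:5])[n:9]2)c1>>N#Cc1cccc(-c2ccc[c:3]3[n:6][n:4][n:5][n:9]23)c1`. The step drawn here, read from left to right, is an azide-tetrazole ring closure.

The left side is a pyridine with two substituents, one on each carbon next to the ring nitrogen N9. On C3 sits the azide group, a chain of three nitrogens: N6 is bonded to C3, N4 to N6, and the end atom N5 to N4. N4 carries a formal plus charge and N5 a formal minus charge. On the other carbon beside N9 sits a phenyl ring, and that phenyl ring bears a cyano group meta to the link between the two rings. N9 therefore has an azide-bearing carbon on one side and an aryl-bearing carbon on the other, and it carries no hydrogen and no substituent of its own. The neighbours of C3 are N9, N6 and a ring carbon that bears a hydrogen.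

Now trace the atoms. N9 is bonded to C3, C3 to N6, N6 to N4 and N4 to N5. The right side joins the two ends of that chain, N9 and N5, so a ring closes. One bond forms, N9-N5, and no bond breaks. C3-N6, drawn as a single bond on the left, gains double-bond character as a bond of the new ring. N4-N5 is drawn as a double bond on the left and as a ring bond on the right. The formal charges of the azide group are absent from the drawing on the right.

The product is a pair of fused rings: the six-membered ring of the pyridine and a new five-membered ring made of C3, N6, N4, N5 and N9, four nitrogens and one carbon. The two rings share C3 and N9. The phenyl ring and its cyano group stand on the same carbon on both sides of the arrow.

A bond's progress is the share made of its change in Wiberg bond order from end to end of the path; the energies, electronic, in the gas phase, at B3LYP-D3(BJ)/def2-SVP, count from the minimum at the reactant end of the path. This step's barrier is 21.2 kcal/mol and its reaction energy +4.0 kcal/mol. At the saddle point N9-N5 measures 1.96 Å (bond order 0.48). The forming bond has come 39% of its way at the saddle point; the 382 steps of its class computed alike show a median of 36%, eight of ten between 23% and 39%: this step lies at the upper edge of that span, within a point of its end. Cut in two at their median reaction energy, +0.9 kcal/mol, these steps part so: the half with the lower reaction energies has its saddle points at a median of 25%, the other half at 38%: in this class the bonds have come less far at the saddle points of the steps with the lower reaction energies; this step is of the half with the higher reaction energies. From class to class: of the 87 classes computed alike, the third whose median reaction energies are the most downhill (-107.9 kcal/mol to -31.5 kcal/mol) has its classes' saddle points at a median of 27%, the middle third 39%, the third at the uphill end (-9.5 kcal/mol to +39.7 kcal/mol) 51%; this step's class, at +0.9 kcal/mol, is of the last third; for related steps textbooks know this direction, the more downhill the earlier the saddle point, as the Hammond postulate. A next step of this step's class has 13 points to allow for around the class's median: eight of ten or more of its steps keep within that; less far the lower that next step's reaction energy. At the more reliable ωB97M-V/def2-TZVP the median reaction energy for this step's class would be about -5 kcal/mol in place of +0.9 kcal/mol, so over half of the steps counted for it are downhill, not uphill.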